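`O/[CH:7]=[CH:3]\O.C/[N:9]=[CH:5]/N`

Read from the drawing, each of the four reacting atoms carries one group of its own. In the first partner, C3 and C7 each bear a hydroxyl group and are joined by a carbon-carbon double bond. In the second partner, N9 bears a methyl group and C5 bears an amino group, and these two atoms are joined by a carbon-nitrogen double bond. The reaction as drawn is `O/[CH:7]=[CH:3]\O.C/[N:9]=[CH:5]/N>>C[N:9]1[C@H:3](O)[C@H:7](O)[C@H:5]1N`. Neither partner carries a formal charge, and the product carries none. Every heavy atom of the two partners reappears in the product, so the step is an addition.

Two bonds form, C5-C7 and N9-C3. C3-C7 drops to a single bond, and so does C5-N9. The hydroxyl, amino and methyl groups take no part in the drawn bond changes. The product holds a ring of four atoms, three of carbon and one of nitrogen, with two of these atoms coming from each partner. In that ring, N9 has C3 with its hydroxyl group on one side and C5 with its amino group on the other, while C7 stands between C3 and C5 with the second hydroxyl group. The drawing also fixes the configuration at C3, C5 and C7.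

The account now follows the path from the reactant end to the product end. What follows is electronic energy at B3LYP-D3(BJ)/def2-SVP in the gas phase wherever nothing else is named, with each barrier counted from the complex of the two partners. Charges are IAO charges and bond orders are Wiberg bond orders in the IAO basis. The atoms to watch are C5 and C7, and N9 and C3, the two pairs that are bonded in the product. In the calculation, at 3% of the stretch of the path in which the bonds change the electronic energy at B3LYP-D3(BJ)/def2-SVP in the gas phase is 64.4 kcal/mol above the complex of the two partners, with C5-C7 at 2.29 Å (bond order 0.05), N9-C3 at 2.18 Å (0.07).

Which place on the path belongs to the transition state? The transition state comes at 25% of the stretch of the path in which the bonds change. Judged by how far the bond changes have come, the transition state is early. How high does that transition state stand? The calculation gives a barrier of 80.1 kcal/mol in electronic energy above the complex of the two partners at B3LYP-D3(BJ)/def2-SVP in the gas phase. Beside it stands a barrier of 78.1 kcal/mol in electronic energy above the complex of the two partners at ωB97M-V/def2-TZVP//B3LYP-D3(BJ)/def2-SVP in the gas phase.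

Do C5-C7 and N9-C3 change together, or one after the other? Along the path C5-C7 and N9-C3 change together. Along the path the bonds change in one stage. At which place on the path is each of the two bonds half changed? C5-C7 is half changed at 32% of the stretch of the path in which the bonds change, and N9-C3 is half changed at 33% of that stretch.

The atoms to watch again are C5 and C7, then N9 and C3. According to the calculation, at 97% of the stretch of the path in which the bonds change the electronic energy at B3LYP-D3(BJ)/def2-SVP in the gas phase is 25.5 kcal/mol above the complex of the two partners, with C5-C7 at 1.64 Å (bond order 0.90), N9-C3 at 1.51 Å (0.93). At 97% of that stretch the path is not yet at its end: the energy there lies 15.9 kcal/mol above the minimum at the product end of the path. For the whole step the calculation yields a reaction energy in electronic energy between the minima at the two ends of the path at B3LYP-D3(BJ)/def2-SVP in the gas phase that comes to 9.6 kcal/mol.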